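`C/[N+:9]([CH2-:5])=[CH:6]\C#N.NC(=O)[CH:2]=[CH2:1]`

What does one group on C2 change when `[CH2-]/[N+](C)=C/C#N` closes a ring with an alkene?

In the carbamoyl member the reaction is `C/[N+:9]([CH2-:5])=[CH:6]\C#N.NC(=O)[CH:2]=[CH2:1]>>C[N:9]1[CH2:5][C@H:2](C(N)=O)[CH2:1][C@@H:6]1C#N`. The methylene end C5 and the cyano-bearing C6 of `[CH2-:5]/[N+:9](C)=[CH:6]/C#N` are both bonded to N9, and the alkene `[CH2:1]=[CH:2]C(N)=O` brings C1 and C2. C6-C1 forms, C5-C2 forms, and C1-C2 and C6-N9 drop to single bonds in the same step. The product `CN1C[C@H](C(N)=O)C[C@@H]1C#N` is a five-membered ring.

Where does the change sit? The carbamoyl group stands on C2 of `[CH2:1]=[CH:2]C(N)=O`. The tert-butyl member has a tert-butyl group on that same atom, in `[CH2:1]=[CH:2]C(C)(C)C`, and ends in `C[N:9]1[CH2:5][C@@H:2](C(C)(C)C)[CH2:1][C@H:6]1C#N`. The other reactant is the same in both. C2 is a reacting atom: it is one end of the new bond C5-C2, and its neighbour C1 is one end of the new bond C6-C1. Two things are open. How high is the barrier in each member? And how do the two new bonds stand at each transition state?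

The barrier comes up for answer now. Throughout, the level is ωB97M-V/def2-TZVP//B3LYP-D3(BJ)/def2-SVP in the gas phase and the energies are given in electronic energy, unless something else is named; a barrier is counted from the separated molecules. For this one exchange of group, going from the tert-butyl member to the carbamoyl member lowers the barrier in electronic energy above the separated molecules at ωB97M-V/def2-TZVP//B3LYP-D3(BJ)/def2-SVP in the gas phase by 10.8 kcal/mol, from 5.6 kcal/mol to -5.2 kcal/mol.

Now the transition states. The carbamoyl member passes through an endo transition state with its carbonyl group s-cis to the C1-C2 double bond, the tert-butyl member through an endo one. The next bond to look at is the one that ends on the atom carrying the group. How long is C5-C2 in each member? C5-C2 at the transition state of the carbamoyl member, 2.49 Å, is longer than that bond at the transition state of the tert-butyl member, 2.39 Å. And C6-C1, the bond that ends on the neighbour of that atom? C6-C1 at the transition state of the tert-butyl member, 2.40 Å, is longer than that bond at the transition state of the carbamoyl member, 2.32 Å. How do the two distances stand against each other within one member? C5-C2 at the transition state of the carbamoyl member, 2.49 Å, is longer than C6-C1, 2.32 Å; C6-C1 at the transition state of the tert-butyl member, 2.40 Å, and C5-C2, 2.39 Å, are about the same.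

How far have the forming bonds come in their change? Bond order is the measure for this, and the bond orders are of Wiberg's kind, in the IAO basis, at B3LYP-D3(BJ)/def2-SVP. The mean share of their change in bond order that the two forming bonds have made at the transition state of the tert-butyl member, 29%, is larger than that at the transition state of the carbamoyl member, 23%. At the transition state of the tert-butyl member, C5-C2 and C6-C1 are about equally far along. Where do these points stand on the path? The transition state is early in both members. How evenly do the two bonds change? The synchronicity at the transition state of the carbamoyl member, 0.84, is smaller than that at the transition state of the tert-butyl member, 0.96.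

Where does the step end? Each member ends in its own substituted five-membered ring. The reaction energy in electronic energy between the separate, relaxed molecules of the two sides at ωB97M-V/def2-TZVP//B3LYP-D3(BJ)/def2-SVP in the gas phase for the tert-butyl member, -65.5 kcal/mol, and that for the carbamoyl member, -66.1 kcal/mol, are about the same. A second pair of barriers comes from the level used for the geometries, and there the barrier in electronic energy above the separated molecules at B3LYP-D3(BJ)/def2-SVP in the gas phase for the tert-butyl member, 2.3 kcal/mol, is higher than that for the carbamoyl member, -8.5 kcal/mol.

Does the C5-C2 distance at the transition state go along with the barrier in this pair?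

In this pair the lower barrier in electronic energy above the separated molecules at ωB97M-V/def2-TZVP//B3LYP-D3(BJ)/def2-SVP in the gas phase goes with the longer C5-C2 distance at the transition state.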